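`Fc1ccccc1-c1cc[n:6]cc1.[CH2:2]1[O:1][O:9]1`

How high is the barrier when a dioxirane hands an oxygen atom to this pyridine, and which number gets to be called the barrier?

Look at the atoms first. N6 is the ring nitrogen of a pyridine, and each of its two neighbours is a ring carbon bearing one hydrogen. The carbon opposite N6 carries a phenyl ring, and that ring has a fluorine on the carbon next to the junction. O1 belongs to a three-membered ring with O9 and C2, and C2 is a methylene carbon.

The reaction as drawn is `Fc1ccccc1-c1cc[n:6]cc1.[CH2:2]1[O:1][O:9]1>>Fc1ccccc1-c1cc[n+:6]([O-:1])cc1.[CH2:2]=[O:9]`.

As drawn, from left to right, this step is an oxidation of a pyridine at nitrogen to its N-oxide by a dioxirane.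

N6-O1 forms, O1-O9 and O1-C2 break, and O9-C2 rises to a double bond.

The forecaster reasoned that the lone pair on N6 should attack O1 and that this nitrogen should be a fairly good nucleophile. It thought the fluorophenyl group would take only a little from the nitrogen. It reasoned that the parent dioxirane should be unusually electrophilic and open to approach, so the barrier should be low. The forecaster argued that losing the three-membered ring and the weak oxygen-oxygen bond should release a lot of energy. It expected the new carbon-oxygen double bond and the nitrogen-oxygen bond to add to that drive, and it judged the step strongly downhill.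

So what comes out? Here the level is ωB97M-V/def2-TZVP//B3LYP-D3(BJ)/def2-SVP in the gas phase, energies are told in electronic energy and a barrier is measured from the separated molecules, save where something else is named. On that footing the calculation gives a 20.4 kcal/mol barrier at ωB97M-V/def2-TZVP//B3LYP-D3(BJ)/def2-SVP in the gas phase, in electronic energy, above the separated molecules. The blind forecast of 11.0 kcal/mol for the barrier in electronic energy above the separated molecules at ωB97M-V/def2-TZVP//B3LYP-D3(BJ)/def2-SVP in the gas phase came out 9.4 kcal/mol too low.

Now the second half of your question, since one saddle point carries several numbers. Keep the geometries and swap the level: on the geometries optimised at B3LYP-D3(BJ)/def2-SVP, the saddle point's and those of the minima on both sides, the barrier in electronic energy above the separated molecules in the gas phase comes to 9.7 kcal/mol at B3LYP-D3(BJ)/def2-SVP, 9.7 kcal/mol at B3LYP-D3(BJ)/6-31G(d), 15.8 kcal/mol at ωB97X-D/6-311+G(d,p), 18.6 kcal/mol at ωB97X-D/def2-SVP and 20.4 kcal/mol at ωB97M-V/def2-TZVP. Each shift can be read against the level of the geometry itself. First, from B3LYP-D3(BJ)/def2-SVP to B3LYP-D3(BJ)/6-31G(d)//B3LYP-D3(BJ)/def2-SVP the barrier, counted from the separated molecules, moves by 0.0 kcal/mol: the two values count as about the same; both barriers are in electronic energy in the gas phase. Next, with B3LYP-D3(BJ)/def2-SVP as the reference, ωB97X-D/6-311+G(d,p)//B3LYP-D3(BJ)/def2-SVP gives a barrier, counted from the separated molecules, that is 6.1 kcal/mol higher, in electronic energy in the gas phase. Then, with B3LYP-D3(BJ)/def2-SVP as the reference, ωB97X-D/def2-SVP//B3LYP-D3(BJ)/def2-SVP gives a barrier, counted from the separated molecules, that is 8.9 kcal/mol higher, in electronic energy in the gas phase.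

Where does the step lead? The path has a reaction energy of -30.2 kcal/mol at ωB97M-V/def2-TZVP//B3LYP-D3(BJ)/def2-SVP in the gas phase, in electronic energy, between the minima at the two ends of the path. The same path shows a reaction energy of -37.4 kcal/mol at B3LYP-D3(BJ)/def2-SVP in the gas phase, in electronic energy, between the minima at the two ends of the path. The two sides show a reaction energy of -27.4 kcal/mol at ωB97M-V/def2-TZVP//B3LYP-D3(BJ)/def2-SVP in the gas phase, in electronic energy, between the separate, relaxed molecules of the two sides. The blind forecast of -58.0 kcal/mol for the reaction energy in electronic energy between the separate, relaxed molecules of the two sides at ωB97M-V/def2-TZVP//B3LYP-D3(BJ)/def2-SVP in the gas phase came out 30.6 kcal/mol too low.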